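Methoxy member: `O=c1o[cH:7][cH:3][cH:5][c:2]1C(F)(F)F.CO[C:8]#[C:1]C>>CO[C:8]1=[C:1](C)[C@:2]2(C(F)(F)F)C(=O)O[C@H:7]1[CH:3]=[CH:5]2`

Bromo member: `O=c1o[cH:7][cH:3][cH:5][c:2]1C(F)(F)F.C[C:1]#[C:8]Br>>C[C:1]1=[C:8](Br)[C@@H:7]2OC(=O)[C@@:2]1(C(F)(F)F)[CH:5]=[CH:3]2`

The two reactions drawn here belong to one class: read from left to right, each is a Diels-Alder reaction of a 2-pyrone with an alkyne.

The one change between the two structures lies on C8 of the alkyne: the methoxy member carries a methoxy group on that carbon, the bromo member a bromine atom. All else in the two drawings is common to both. The pyrone ring holds a ring oxygen and a carbonyl group, and it bears a trifluoromethyl group on C2. Its diene runs from C2 through C5 and C3 to C7, and C7 is bonded to the ring oxygen. The alkyne of each member has a methyl group on C1, at the far end of the triple bond from C8. Two bonds form, C2-C1 and C7-C8, and no bond breaks as drawn. C1-C8 drops from a triple to a double bond, C2-C5 and C3-C7 each drop to a single bond, and C5-C3 rises to a double bond. The varied group thus stands directly on a reacting atom, for C8 is the carbon that gains the new bond to C7. Each product is a bridged bicycle with C2 and C7 as its bridgeheads, linked by three two-atom bridges: C1-C8, C5-C3, and the ester unit of carbonyl carbon and ring oxygen.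

Electronic energy and the gas phase apply to every barrier here; both members' barriers are counted from the separated molecules; gaps of 1.0 kcal/mol or less are left uncalled; the geometries come from B3LYP-D3(BJ)/def2-SVP for both levels.

At B3LYP-D3(BJ)/def2-SVP one finds a barrier of 15.8 kcal/mol for the methoxy member and of 18.3 kcal/mol for the bromo member, a gap of 2.5 kcal/mol with the methoxy member as the lower.

At B3LYP-D3(BJ)/def2-TZVP the calculation gives 20.0 kcal/mol for the methoxy member and 22.1 kcal/mol for the bromo member; the gap is 2.1 kcal/mol, and the lower barrier is the methoxy member's.

Set against B3LYP-D3(BJ)/def2-SVP, B3LYP-D3(BJ)/def2-TZVP moves the methoxy member's barrier by +4.2 kcal/mol and the bromo member's by +3.8 kcal/mol; the bromo member's barrier less the methoxy member's makes a gap of +2.5 kcal/mol before the change and of +2.1 kcal/mol after, a move of 0.4 kcal/mol.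

Among 533 counted pairs that 315 reactions of the class form, the same change of level moves a barrier by 3.7 kcal/mol in the median and a pair's gap by 0.5 kcal/mol, sizes without sign; eight of ten gaps move by 1.0 kcal/mol or less; the order that is called at B3LYP-D3(BJ)/def2-SVP, in 344 pairs, stands at B3LYP-D3(BJ)/def2-TZVP in 296, is turned round in none and is too close to call in 48; this pair is among those counted.

Turning to a further pair of the class, carry the gap over from B3LYP-D3(BJ)/def2-SVP to B3LYP-D3(BJ)/def2-TZVP unchanged and allow 1.0 kcal/mol, which covers eight cases of ten; a barrier by itself moves by 3.7 kcal/mol in the median, at least twice as far as a gap (0.5 kcal/mol); these numbers are on the change of level alone, not on how true either level is.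

With 0.4 kcal/mol, the move of this pair's gap lies within the allowance of 1.0 kcal/mol; the order of the two holds, with the methoxy member the lower at B3LYP-D3(BJ)/def2-SVP as at B3LYP-D3(BJ)/def2-TZVP.

How often such an estimate holds was counted on some computed cases of the class; for further cases it may hold less often.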